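A: Start from the drawing: `COC(=O)C[C@:9](C(C)C)([C:3](=[O:1])[O-:8])[N+:7](=[O:6])[O-:5]>>COC(=O)C[C:9](C(C)C)=[N+:7]([O-:6])[O-:5].[C:3](=[O:1])=[O:8]`. The step drawn here, read from left to right, is a loss of carbon dioxide from a nitroacetate anion. The forecaster reasoned that C3 would depart as neutral carbon dioxide and that the electron pair left on C9 would pass into the nitro group.

B: And what did that promise for the height of the barrier?

A: The forecaster judged that a very stable neutral fragment and a strongly delocalized anion would make this cleavage comparatively easy. It reasoned that the nitro group would be the real driver. As the bond stretched, negative charge should be pushed onto N7 and its oxygens.

B: What about the other groups on C9?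

A: The forecaster pictured C9 as a quaternary center carrying the isopropyl group and the ester-bearing methylene. It expected that stretching the bond to C3 and flattening C9 would lower the barrier. The ester group should act only as a mild inductive acceptor. The surrounding continuum should accommodate the shift of charge and keep the step comparatively easy.

B: And the shape of the top of the climb?

A: The forecaster expected a stretched C3-C9 bond, a fairly flat C9 and a carbon dioxide fragment bending toward linearity. It reasoned that the product-like delocalization would be largely developed by then. On those lines the position between reactant and product was expected to be central.

B: Good. Over to the calculation. Is there a true saddle point?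

A: There is, with a single imaginary frequency of 344i cm-1.

B: What about the bond that breaks?

A: The optimised structures give C3-C9 measuring 1.59 Å at the reactant end of the path and C3-C9 measuring 2.29 Å at the transition state. The forecast of 2.05 Å for C3-C9 is 0.24 Å shorter than the calculated value.

B: Now the energy. On what terms is it counted?

A: Unless something else is named, barriers are counted from the minimum at the reactant end of the path and given in free energy (harmonic, 1 M), in a conductor-like polarizable continuum model of water, at ωB97M-V/def2-TZVP//B3LYP-D3(BJ)/ma-def2-SVP (with p functions on hydrogen); the geometries were optimised in that medium too.

B: And the height on those terms?

A: The climb comes out as a barrier of 15.8 kcal/mol in free energy (harmonic, 1 M) above the minimum at the reactant end of the path at ωB97M-V/def2-TZVP//B3LYP-D3(BJ)/ma-def2-SVP (with p functions on hydrogen) in a conductor-like polarizable continuum model of water. The blind forecast of 22.0 kcal/mol for the barrier in free energy (harmonic, 1 M) above the minimum at the reactant end of the path at ωB97M-V/def2-TZVP//B3LYP-D3(BJ)/ma-def2-SVP (with p functions on hydrogen) in a conductor-like polarizable continuum model of water lies 6.2 kcal/mol over the calculated value.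

B: What does the step cost overall?

A: The step as a whole carries a 3.9 kcal/mol reaction energy in free energy (harmonic, 1 M) between the minima at the two ends of the path at ωB97M-V/def2-TZVP//B3LYP-D3(BJ)/ma-def2-SVP (with p functions on hydrogen) in a conductor-like polarizable continuum model of water.

B: Let us look at the electrons. How are they tallied?

A: Charges are IAO charges and bond orders are Wiberg bond orders in the IAO basis, at B3LYP-D3(BJ)/ma-def2-SVP (with p functions on hydrogen). The departing carbon has a charge of 0.52 e on C3 at the reactant end of the path and a charge of 0.63 e on C3 at the transition state. Its partner has a charge of 0.02 e on C9 at the reactant end of the path and a charge of -0.08 e on C9 at the transition state.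

B: How do the bonds stand at the top?

A: The breaking bond shows a bond order of 0.22 for C3-C9, and C3-C9 has made 73% of its change in bond order. Around the departing carbon the calculation has a bond order of 1.78 for O8-C3 and a bond order of 1.80 for C3-O1.

B: And around the nitrogen?

A: There we find a bond order of 1.25 for C9-N7, a bond order of 1.28 for N7-O6 and a bond order of 1.26 for N7-O5.

B: Is there any intermediate stop on the way?

A: Along the path the bonds change in one stage.

B: That leaves the position of the saddle point along the path.

A: The blind forecast that the transition state would be central does not hold: this is a late transition state.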